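In `C[O:4][C:1][CH2:5]c1ccc([N+](=O)[O-])cc1>>C[O:4]/[CH:1]=[CH:5]/c1ccc([N+](=O)[O-])cc1`, C1 is drawn with two bonds only, one to O4 of the methoxy group and one to C5. C5 holds H5, a second hydrogen and a benzene ring with a nitro group para to the point of attachment. The step drawn here, read from left to right, is a 1,2-shift of hydrogen in a singlet carbene.

H5-C1 forms and H5-C5 breaks in this step. C5-C1 rises to a double bond. The methoxy group stays on C1 and the ring stays on C5. What is open is the passage of H5 between the two carbons. How long are its two bonds at the saddle point, and which way does electron density go?

The optimised end points have H5-C5 at 1.11 Å at the reactant end of the path and H5-C1 at 1.09 Å at the product end of the path. Between them stands a structure with a single imaginary frequency of 1377i cm-1, and this saddle point has H5-C1 at 1.32 Å and H5-C5 at 1.33 Å at the transition state.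

Charges are IAO charges and bond orders are Wiberg bond orders in the IAO basis, at B3LYP-D3(BJ)/def2-SVP. How far has each bond come, and where between reactant and product does the saddle point lie? In the calculation, H5-C1 stands at 46% of its change in bond order at the transition state, and H5-C5 stands at 51% of its change in bond order. The transition state is central, and the path has a single stage.

What of the other bonds at C1, with O4-C1 drawn single on both sides? The saddle point carries a C5-C1 bond order of 1.38 at the transition state and an O4-C1 bond order of 1.22.

Which atoms give up electron density on the way to this point? The migrating hydrogen has 0.13 e on H5 at the reactant end of the path and 0.24 e on H5 at the transition state. The carbon that holds it at the start has -0.29 e on C5 at the reactant end of the path and -0.19 e on C5 at the transition state. The receiving carbon has 0.00 e on C1 at the reactant end of the path and -0.10 e on C1 at the transition state.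

How high is the barrier to this passage, and where does the step end? Unless something else is named, an energy here is an electronic energy at ωB97M-V/def2-TZVP on geometries from B3LYP-D3(BJ)/def2-SVP in the gas phase, and a barrier is counted from the minimum at the reactant end of the path. The calculation gives a 21.1 kcal/mol barrier in electronic energy above the minimum at the reactant end of the path at ωB97M-V/def2-TZVP//B3LYP-D3(BJ)/def2-SVP in the gas phase. The step closes with a reaction energy in electronic energy between the minima at the two ends of the path at ωB97M-V/def2-TZVP//B3LYP-D3(BJ)/def2-SVP in the gas phase that comes to -50.1 kcal/mol.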